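Going by the atom labels, which bonds have to be made and which broken in `N#Cc1cccc([C:1]#[N+:6][N-:4][C:7](c2ccccc2)=[O:5])c1>>N#Cc1cccc(-[c:1]2[n:6][n:4][c:7](-c3ccccc3)[o:5]2)c1`? As drawn, from left to right, this step is a ring closure of an N-acyl nitrile imine to a 1,3,4-oxadiazole.

The one bond that forms is C1-O5. No bond breaks outright; the other three changes are changes of bond order, and they run along the same chain of atoms.

Take the reactant along that chain. A benzene ring carries a cyano group and, meta to it, C1. C1 has a triple bond to N6, which bears a formal plus charge. N6 is joined to N4, which bears a formal minus charge. N4 has a single bond to C7, the carbonyl carbon, and C7 holds a double bond to O5 and a plain phenyl ring. The five atoms C1, N6, N4, C7 and O5 make an open chain. At one end stands C1, with the cyano-bearing ring on it; at the other stands O5, which carries nothing but its bond to C7. Closing the chain joins these two ends.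

In the same step, C7-O5 drops to a single bond, N4-C7 rises to a double bond and C1-N6 drops to a double bond. The product holds a new five-membered ring, neutral as drawn, with both formal charges gone. O5 now bridges C1 and C7, C1 keeps the cyano-bearing ring as a substituent and C7 keeps the phenyl ring. The cyano group and both benzene rings have no bond among those that change.

Electronic energies in the gas phase, barriers from the reactant at its lowest located minimum; both levels on geometries from B3LYP-D3(BJ)/def2-SVP. From B3LYP/def2-SVP to B3LYP-D3(BJ)/def2-SVP this step's barrier goes from 7.5 kcal/mol to 6.3 kcal/mol: by -1.2 kcal/mol. Over 49 steps of the class, computed alike, that change has a median of -1.2 kcal/mol; its middle eight tenths run from -1.3 kcal/mol to -0.9 kcal/mol: this step lies inside that span. Add the class's median to a barrier at B3LYP/def2-SVP: in eight of ten or more of these steps the sum lay within 0.3 kcal/mol of the barrier at B3LYP-D3(BJ)/def2-SVP; on a next step of the class allow for as much. For this step too the sum came within the allowance: 6.3 kcal/mol, 0.0 kcal/mol from its barrier at B3LYP-D3(BJ)/def2-SVP; with nothing added the two barriers lie 1.2 kcal/mol apart; this step is one of the 49 steps counted.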